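Here is the amide you asked about: `Cc1c2cc(S(=O)(=O)N3C[C@H](C)C[C@@H](C)C3)ccc2o[c:7]1[C:3]([N:2]([CH2:1]c1ccccc1)[CH2:6][CH3:5])=[O:4]`. Walk along it from the far end. A piperidine ring with two methyl groups has its nitrogen on a sulfonyl group, and that sulfur sits on the benzene half of a benzofuran. On the furan half, C7, beside the ring oxygen, holds the carbonyl carbon C3, with O4 on it, and the ring carbon next to C7 holds a methyl group. C3 is bonded to N2, which holds a benzyl group through C1 and an ethyl group through C6, which ends in C5. The moving part is the bond C3-N2. No bond forms or breaks: this is a rotation about the carbon-nitrogen bond in a tertiary amide. Both ends of the motion carry the same drawing. The neural network potential OrbMol v2 yielded energies and structures.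

A forecaster made a blind estimate, having seen a note on the starting form, the drawing and the kind of step, and no number. It reasoned that turning C3-N2 broke the donation from the nitrogen lone pair into the carbonyl, leaving that nitrogen pyramidalized at the saddle. It judged that the electron-rich ring at C7 competed for the carbonyl and took the barrier below that of a simple aliphatic amide. The ring methyl beside C7, with the ethyl and benzyl groups, seemed to crowd the starting form, and swinging out of plane promised relief. The gas phase, it noted, gave the polarized starting form no help, while the distant sulfonyl group nudged the barrier up a little. It took the two rotamers as nearly equal in energy, and it saw the axis stretching as single-bond character returned.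

The scale is gas-phase electronic energy, from the starting minimum. The amide makes a climb of 15.6 kcal/mol to the saddle point. One starting conformer stands behind the barrier. On the barrier the forecaster offered 15.0 kcal/mol, which is 0.6 kcal/mol too low. The end minus the start is 0.9 kcal/mol, too little to call one the lower. OrbMol v2 stands in for ωB97M-V/def2-TZVPD.

Now follow the atoms. C6 and C1 trade places: C6 is on the side of O4 in the form it leaves, C1 in the form it reaches. The torsion O4-C3-N2-C6 runs from about 5° in the form it leaves to 63° at the saddle and to about 170° in the form it reaches. The torsion O4-C3-N2-C1 passes from about -160° through -64° at the saddle point to about -5°. At the transition state both groups on N2 lean toward O4, one on each face of the carbonyl plane. The total of the bond angles around N2 reads about 335° at the saddle point, against 359° in the form it leaves and 360° in the form it reaches. C3-N2 is 1.36 Å in the form it leaves, 1.43 Å in the transition state and 1.36 Å in the form it reaches. The guess of 1.44 Å for the axis at the transition state was 0.01 Å too long. C3-O4 is 1.22 Å in the form it leaves, 1.21 Å at the transition state and 1.22 Å in the form it reaches. C3-C7 runs from 1.49 Å in the form it leaves to 1.47 Å in the transition structure and to 1.49 Å in the form it reaches. A turn about C3-C7 comes with the motion. The group joined through C6-N2 turns as well. The torsion C5-C6-N2-C1 passes from about -115° through -68° at the saddle to about -75°. Just one of the two paths over the top was computed.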